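`C/[CH:8]=[C:2](\N)[CH2:5][CH:9]=O`

Student: What does it do to the barrier of this formyl shift if the hydrogen on C8 is replaced by an amino group?

Tutor: Begin with the drawn structures. The hydrogen member is `C/[CH:8]=[C:2](\N)[CH2:5][CH:9]=O>>C[CH:8]([CH:9]=O)[C:2](N)=[CH2:5]`, and the amino member is `C/[C:8](N)=[C:2](\N)[CH2:5][CH:9]=O>>C[C@@:8](N)([CH:9]=O)[C:2](N)=[CH2:5]`. In each reactant the formyl carbon C9 hangs on the methylene carbon C5, which is bonded to C2. C2 bears an amino group and is doubly bonded to C8, and C8 bears a methyl group. Set reactant and product side by side: C5-C9 breaks and C9-C8 forms, C2-C8 drops to a single bond, and C5-C2 rises to a double bond. The four reacting atoms make a ring of four at the saddle point. The varied group stands on C8 itself, an atom that takes up a new bond.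

From the structures alone, the forecaster pictured a polarised transition state, with the formyl fragment expected to take up negative charge and the three-carbon unit expected to turn cationic. It reasoned that a second nitrogen on C8 should stabilise that positive charge beyond what the nitrogen on C2 could do alone. The forecaster argued that two amino groups on one double bond would give the reactant a smaller share of stabilisation each. Against this it thought that the amino group on C8 would lose its conjugation and that a quaternary centre would cost something. The forecaster judged that the electronic help should outweigh these costs.

Now an energy is needed, and a convention goes with it: unless something else is named, an energy here is an electronic energy at B3LYP-D3/TZVP in the gas phase, and a barrier is counted from the reactant as the data set optimised it on its own. The energies are the RGD1 data set's own, at B3LYP-D3/TZVP; the set assigned each saddle point to its reaction with a trained classifier and reports no path followed from any of them at a DFT level; bond orders and charges are ours, at B3LYP-D3(BJ)/def2-SVP on the data set's geometries. On the two barriers: the blind forecast that the amino member would have the lower barrier does not hold: the barrier in electronic energy at B3LYP-D3/TZVP in the gas phase (above the reactant as the data set optimised it on its own) for the hydrogen member, 48.2 kcal/mol, and that for the amino member, 47.6 kcal/mol, are about the same. For the pair the calculation gives this gap: the barrier in electronic energy at B3LYP-D3/TZVP in the gas phase (above the reactant as the data set optimised it on its own) of the amino member and that of the hydrogen member lie 0.6 kcal/mol apart, which counts as about the same.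

Next look at each saddle point. A word on terms: by bond order is meant the Wiberg bond order in the IAO basis, at B3LYP-D3(BJ)/def2-SVP on the data set's geometries. The varied group stands on C8. The bond to ask about next is the new one at that atom: the share of its change in bond order that C9-C8 has made at the transition state of the hydrogen member, 61%, and the share of its change in bond order that C8-C9 has made at the transition state of the amino member, 64%, are about the same. Then the bond that gives up the formyl carbon: the share of its change in bond order that C5-C9 has made at the transition state of the hydrogen member, 40%, and that at the transition state of the amino member, 38%, are about the same. Within the amino member, at the transition state of the amino member, C8-C9 is further along than C5-C9. For the two bonds as a pair, the mean share of their change in bond order that the two forming and breaking bonds have made at the transition state of the hydrogen member, 51%, and that at the transition state of the amino member, 51%, are about the same, and the transition state is central in both members. On how evenly the bonds change: the synchronicity at the transition state of the amino member, 0.74, is smaller than that at the transition state of the hydrogen member, 0.80. On the two sides of the step, the calculation finds that the reaction energy in electronic energy at B3LYP-D3/TZVP in the gas phase (between the molecules of the two sides, each as the data set optimised it on its own) for the amino member, 2.1 kcal/mol, is higher than that for the hydrogen member, 0.9 kcal/mol.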